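Which groups sit at the reacting atoms of this step, `C[C:2]([CH:3]=[CH2:4])=[CH2:7].[CH2:9]=[S:1]>>C[C:2]1=[CH:3][CH2:4][CH2:9][S:1][CH2:7]1`? C4 and C7 are the methylene ends of the diene `[CH2:4]=[CH:3][C:2](=[CH2:7])C`; C3, next to C4, carries one hydrogen, and C2, next to C7, carries a methyl group. In the thiocarbonyl compound `[CH2:9]=[S:1]`, C9 is a methylene carbon and S1 is bonded to C9 alone.

The step drawn here, read from left to right, is a hetero-Diels-Alder reaction of a diene with a thiocarbonyl compound.

What does the product side hold? One molecule, `CC1=CCCSC1`, a six-membered ring of five carbon atoms and one sulfur atom.

Which bonds are new there? Two bonds form, C4-C9 and C7-S1, and they join the two molecules into one.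

Which bonds are gone? No pair of bonded atoms comes apart. C4-C3 drops to a single bond, C2-C7 drops to a single bond, C9-S1 drops to a single bond, and C3-C2 rises to a double bond.

Each reaction energy is taken between the separate, relaxed molecules of the two sides; all energies are electronic energies in the gas phase; the two levels differ in how the energy is computed, not in the structures: the geometries are those of B3LYP-D3(BJ)/def2-SVP.

For this step the calculation gives a reaction energy of -46.8 kcal/mol at B3LYP-D3(BJ)/def2-SVP and of -47.9 kcal/mol at ωB97M-V/def2-TZVP; the shift is -1.1 kcal/mol.

For this class (160 counted steps), the shift has its median at -3.8 kcal/mol; -5.9 kcal/mol to -1.6 kcal/mol holds eight of ten; this step is among those counted and lies over that span.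

On a further step of the class, the reaction energy at ωB97M-V/def2-TZVP is estimated as the one at B3LYP-D3(BJ)/def2-SVP less 3.8 kcal/mol, with a margin of 2.2 kcal/mol (how far that span reaches from its median); the margin is on the shift between the two levels alone, not on how accurate either level is; 2.2 kcal/mol of margin on a median of 3.8 kcal/mol is more than half: what carries to a further step is the direction of the shift more than its size.

Worked on this step, -46.8 kcal/mol less 3.8 kcal/mol makes -50.6 kcal/mol; the value computed at ωB97M-V/def2-TZVP is -47.9 kcal/mol; the two values lie 2.7 kcal/mol apart, outside the margin; taken over unchanged, the value at B3LYP-D3(BJ)/def2-SVP would lie 1.1 kcal/mol from the one at ωB97M-V/def2-TZVP: closer than the rule's estimate.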